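In `CCO[CH:1]=[C:9](C)C` the carbon C1 bears an ethoxy group; in `C[C:9](C)=[CH:1]C=O` the same carbon bears a formyl group. Everything else is shared. C1 carries one hydrogen and is double-bonded to C9, C9 carries two methyl groups, and the other reactant in both reactions is `C[C:6]#[N+:8][S-:5]`, with S5 bound to N8, N8 bound to C6, a formal positive charge on N8 and a formal negative charge on S5. Two bonds form in the same step: C6-C1 and S5-C9. C1-C9 drops to a single bond. In the products, drawn as `CCO[C@@H:1]1[C:6](C)=[N:8][S:5][C:9]1(C)C` and `C[C:6]1=[N:8][S:5][C:9](C)(C)[C@H:1]1C=O`, a ring holds C1, C6, N8, S5 and C9, with a double bond between C6 and N8. The varied group sits directly on an atom that gains a new bond, and C9, the atom that S5 attacks, is its neighbour. How high is the barrier in each member once the group is changed? At the transition state, how long is the bond forming at the substituted carbon, and how long is the one forming at its neighbour?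

What follows is electronic energy at ωB97M-V/def2-TZVP on geometries from B3LYP-D3(BJ)/def2-SVP in the gas phase wherever nothing else is named, with each barrier counted from the separated molecules. In the calculation, going from the formyl member to the ethoxy member raises the barrier in electronic energy above the separated molecules at ωB97M-V/def2-TZVP//B3LYP-D3(BJ)/def2-SVP in the gas phase by 8.6 kcal/mol, from 6.1 kcal/mol to 14.7 kcal/mol. For the same two transition states, the barrier in electronic energy above the separated molecules at B3LYP-D3(BJ)/def2-SVP in the gas phase for the ethoxy member, 9.8 kcal/mol, is higher than that for the formyl member, 2.8 kcal/mol.

Now the geometry of the two saddle points. The group stands on C1. The bond to ask about next is C6-C1, the one formed at that very carbon. The optimised structures show that C6-C1 at the transition state of the formyl member, 2.27 Å, is longer than that bond at the transition state of the ethoxy member, 2.17 Å. Then comes the bond at the neighbouring carbon, S5-C9, joining the sulfur end of the other reactant to the carbon with two methyl groups. Here S5-C9 at the transition state of the ethoxy member, 2.79 Å, is longer than that bond at the transition state of the formyl member, 2.55 Å.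

By bond order is meant the Wiberg bond order in the IAO basis, at B3LYP-D3(BJ)/def2-SVP. How far have the forming bonds come in each member, and how evenly? In these terms, the two members are about the same in the mean share of their change in bond order that the two forming bonds have made and the synchronicity, all at the transition state. Where along the path do the two saddle points stand? The transition state is early in both members. Beyond them lie the ring products, where the reaction energy in electronic energy between the separate, relaxed molecules of the two sides at ωB97M-V/def2-TZVP//B3LYP-D3(BJ)/def2-SVP in the gas phase for the formyl member, -45.4 kcal/mol, is higher than that for the ethoxy member, -47.2 kcal/mol. Which of the two distances goes along with the barrier in this pair?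

In this pair the lower barrier in electronic energy above the separated molecules at ωB97M-V/def2-TZVP//B3LYP-D3(BJ)/def2-SVP in the gas phase goes with the shorter S5-C9 distance at the transition state.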